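I start from the drawing: `CC(=O)/[CH:2]=[CH:3]/[CH:6]=[CH2:1].COC(=O)OC[CH:8]=[O:4]>>COC(=O)OC[C@H:8]1[CH2:1][CH:6]=[CH:3][C@@H:2](C(C)=O)[O:4]1`. C2 carries the acetyl group and stands at one end of the chain of four carbons. C1 is the methylene end at the other. C3 and C6 between them bear only hydrogen. C8 is the aldehyde carbon, double-bonded to O4, and it carries a methylene group linked through oxygen to the methyl carbonate group. I read the changes off the two sides. C1-C8 forms and C2-O4 forms, so a ring closes through O4. C8-O4 drops to a single bond. C1-C6 drops to a single bond, C3-C2 drops to a single bond, and C6-C3 rises to a double bond. As drawn, from left to right, this step is a hetero-Diels-Alder reaction of a diene with a heterodienophile. The saddle point and the minima on both sides were optimised at B3LYP-D3(BJ)/def2-SVP. At the saddle point the reacting atoms form a ring of six atoms, and the shape is endo, with the acetyl carbonyl group s-cis to the reacting C3-C2 double bond. Every other level I use is a single point on those geometries. Two questions are open. How high is the barrier at each level? What is the reaction energy at each? I begin at home. The setting, unless another is named: electronic energy, B3LYP-D3(BJ)/def2-SVP, the gas phase, with a barrier measured from the separated molecules. The calculation gives a 14.9 kcal/mol barrier in electronic energy above the separated molecules at B3LYP-D3(BJ)/def2-SVP in the gas phase. Alongside it stands a reaction energy of -26.7 kcal/mol in electronic energy between the separate, relaxed molecules of the two sides at B3LYP-D3(BJ)/def2-SVP in the gas phase. Now I keep the basis set and change the functional. The barrier comes out as a 13.5 kcal/mol barrier in electronic energy above the separated molecules at PBE0-D3(BJ)/def2-SVP//B3LYP-D3(BJ)/def2-SVP in the gas phase. Its partner is a reaction energy of -35.3 kcal/mol in electronic energy between the separate, relaxed molecules of the two sides at PBE0-D3(BJ)/def2-SVP//B3LYP-D3(BJ)/def2-SVP in the gas phase. Set against B3LYP-D3(BJ)/def2-SVP, PBE0-D3(BJ)/def2-SVP//B3LYP-D3(BJ)/def2-SVP lowers the barrier, counted from the separated molecules, by 1.4 kcal/mol; both barriers are in electronic energy in the gas phase. I take one more functional on that basis set. The step now costs an 18.9 kcal/mol barrier in electronic energy above the separated molecules at ωB97X-D/def2-SVP//B3LYP-D3(BJ)/def2-SVP in the gas phase. For the two sides I get a reaction energy of -32.7 kcal/mol in electronic energy between the separate, relaxed molecules of the two sides at ωB97X-D/def2-SVP//B3LYP-D3(BJ)/def2-SVP in the gas phase. Set against B3LYP-D3(BJ)/def2-SVP, ωB97X-D/def2-SVP//B3LYP-D3(BJ)/def2-SVP raises the barrier, counted from the separated molecules, by 4.0 kcal/mol; both barriers are in electronic energy in the gas phase. Next comes a pair of levels that shares one functional and differs in basis set. I start the pair with an 18.5 kcal/mol barrier in electronic energy above the separated molecules at M06-2X/6-31G(d)//B3LYP-D3(BJ)/def2-SVP in the gas phase. Beside it I write a reaction energy of -33.2 kcal/mol in electronic energy between the separate, relaxed molecules of the two sides at M06-2X/6-31G(d)//B3LYP-D3(BJ)/def2-SVP in the gas phase. Set against B3LYP-D3(BJ)/def2-SVP, M06-2X/6-31G(d)//B3LYP-D3(BJ)/def2-SVP raises the barrier, counted from the separated molecules, by 3.6 kcal/mol; both barriers are in electronic energy in the gas phase. The other member of the pair carries a 23.7 kcal/mol barrier in electronic energy above the separated molecules at M06-2X/def2-TZVP//B3LYP-D3(BJ)/def2-SVP in the gas phase. The two sides come with a reaction energy of -27.9 kcal/mol in electronic energy between the separate, relaxed molecules of the two sides at M06-2X/def2-TZVP//B3LYP-D3(BJ)/def2-SVP in the gas phase. Set against B3LYP-D3(BJ)/def2-SVP, M06-2X/def2-TZVP//B3LYP-D3(BJ)/def2-SVP raises the barrier, counted from the separated molecules, by 8.8 kcal/mol; both barriers are in electronic energy in the gas phase. One level remains. Here the step has a 22.7 kcal/mol barrier in electronic energy above the separated molecules at ωB97M-V/def2-TZVP//B3LYP-D3(BJ)/def2-SVP in the gas phase. I note a reaction energy of -28.1 kcal/mol in electronic energy between the separate, relaxed molecules of the two sides at ωB97M-V/def2-TZVP//B3LYP-D3(BJ)/def2-SVP in the gas phase. Set against B3LYP-D3(BJ)/def2-SVP, ωB97M-V/def2-TZVP//B3LYP-D3(BJ)/def2-SVP raises the barrier, counted from the separated molecules, by 7.8 kcal/mol; both barriers are in electronic energy in the gas phase.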